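In `Fc1ccc([C@@H:1]([CH2:5][CH:3]=[CH2:7])[CH:2]=[CH2:8])cc1>>Fc1ccc(/[CH:1]=[CH:2]/[CH2:8][CH2:7][CH:3]=[CH2:5])cc1` the bond that has to be made is C7-C8, and the bond that has to be broken is C5-C1. As drawn, from left to right, this step is a Cope rearrangement. The reactant is an open-chain diene whose reacting atoms run C7, C3, C5, C1, C2, C8 along a chain of six carbons. A double bond joins C7 and C3 at one end of that chain, and a double bond joins C8 and C2 at the other. C7 and C8 are terminal methylene carbons, each bearing two hydrogens. C3 and C2 each bear one hydrogen. C5 is a methylene group between C3 and C1. C1 is the one stereocentre of the reactant: it bears a hydrogen, C5, C2 and an aryl group, a benzene ring with a fluorine para to the attachment point. That aryl group is the one substituent on the six reacting atoms. C5-C1 is the central single bond of the chain, and C7 and C8 are its two ends, so the chain is cut at its centre and joined end to end. C3-C5 rises to a double bond and C1-C2 rises to a double bond, while C7-C3 drops to a single bond and C2-C8 drops to a single bond. At the saddle point the reacting atoms form a ring of six atoms, in a boat shape. The product has no stereocentre; new in it are the C7-C8 bond between two methylene groups, a terminal double bond between C3 and C5, and a trans double bond between C1 and C2, with the aryl group on C1. Both barriers are electronic energies in the gas phase, counted from the reactant at its lowest located minimum, on geometries from B3LYP-D3(BJ)/def2-SVP. At B3LYP/def2-SVP this step's barrier is 36.7 kcal/mol, at B3LYP-D3(BJ)/def2-SVP 34.5 kcal/mol: a move by -2.2 kcal/mol. In its class, 506 steps computed alike, the same change comes to -2.6 kcal/mol in the median and to between -5.0 kcal/mol and -1.6 kcal/mol in eight of ten: this step lies inside that span. In eight of ten or more of these steps the class's median, added to the barrier at B3LYP/def2-SVP, gave the barrier at B3LYP-D3(BJ)/def2-SVP to within 2.4 kcal/mol: on a next step of the class computed alike allow for that much. On this step itself 36.7 kcal/mol with the median added gives 34.1 kcal/mol, 0.4 kcal/mol from the 34.5 kcal/mol at B3LYP-D3(BJ)/def2-SVP: within that allowance. On the same geometries the more reliable ωB97M-V/def2-TZVP puts this step's barrier about 9 kcal/mol higher than B3LYP-D3(BJ)/def2-SVP does, which would make it about 44 kcal/mol.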